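Faced with `CC/[CH:8]=[N+:6](/C)[CH2-:5].C1CC1[C:1]#[CH:4]>>CC[C@@H:8]1[N:6](C)[CH2:5][CH:4]=[C:1]1C1CC1`, the forecaster thought of a high-energy, strongly nucleophilic dipole with no stabilizing groups. The drawing itself fixes what has to change. C8-C1 and C5-C4 form, and C8, N6, C5, C4 and C1 close a five-membered ring. C8-N6 drops to a single bond, and the triple bond C1-C4 is a double bond in the product. No atom leaves, so the product holds every atom of both reactants. C5 is a bare methylene end and C8 bears an ethyl group, while N6 between them carries a methyl group. On the other molecule C4 bears a hydrogen and C1 the cyclopropyl group.

As drawn, from left to right, this step is a 1,3-dipolar cycloaddition of an azomethine ylide to an alkyne.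

Partner A is `[CH2-:5]/[N+:6](C)=[CH:8]\CC`, which bears C5, N6 and C8, and partner B is `[CH:4]#[C:1]C1CC1`, which bears C1 and C4.

The forecaster reasoned that partner A should donate from its filled orbital into the empty orbital of partner B. It reasoned that the two ends of partner A should differ. C5 was expected to carry the larger share of negative charge and to stand more open than C8. The forecaster argued that the cyclopropyl group on C1 should push the larger coefficient of the empty orbital onto C4. It concluded that electronic and spatial factors should point the same way. The forecaster inferred that the C5-C4 distance should be the shorter one at the transition state, with the C8-C1 distance expected to be the longer one. The forecaster reasoned that replacing two weak pi interactions with two sigma bonds and a ring should make the step strongly downhill. It concluded that such a step, starting from such a dipole, should pass through an early transition state. The same two features were expected to keep the barrier down.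

The calculation locates a transition state in which the reacting atoms form a ring of five atoms. Take first the bond between the two substituted carbons. Here the optimised structure has C8-C1 measuring 2.51 Å at the transition state, and the forecast of 2.50 Å for C8-C1 came out 0.01 Å too short, which counts as a hit. The pair at the methylene end comes next, where the saddle point has C5-C4 measuring 2.50 Å. The forecast of 2.22 Å for C5-C4 came out 0.28 Å too short. For scale, the finished ring has C8-C1 measuring 1.52 Å at the product end of the path and C5-C4 measuring 1.50 Å.

Distances alone leave open how much bonding exists at the saddle point. The bond orders are of Wiberg's kind, in the IAO basis and the charges are IAO charges, at B3LYP-D3(BJ)/def2-SVP. With that convention the structure has C8-C1 with a bond order of 0.19 at the transition state and C5-C4 with a bond order of 0.22. C8-C1 stands at 18% of its change in bond order, and C5-C4 stands at 20% of its change in bond order. Over the pair, the two forming bonds have made 19% of their change in bond order on average; the blind forecast that the transition state would be early holds: this is an early transition state. The bonds of the partners themselves can be read in the same way, with C8-N6 with a bond order of 1.33 at the transition state, C1-C4 with a bond order of 2.61 and C5-N6 with a bond order of 1.33. The path has a single stage, and along the path C5-C4 and C8-C1 change together.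

The orbitals of the two partners are the next thing to examine. Partner A has the HOMO of partner A at -4.1 eV at B3LYP-D3(BJ)/def2-SVP and the LUMO of partner A at 0.0 eV at B3LYP-D3(BJ)/def2-SVP. Partner B has the HOMO of partner B at -6.8 eV at B3LYP-D3(BJ)/def2-SVP and the LUMO of partner B at 0.9 eV at B3LYP-D3(BJ)/def2-SVP. Across the pair, the gap from the HOMO of partner B to the LUMO of partner A at B3LYP-D3(BJ)/def2-SVP, 6.9 eV, is larger than the gap from the HOMO of partner A to the LUMO of partner B at B3LYP-D3(BJ)/def2-SVP, 5.0 eV. In the saddle-point structure, partner A has given up 0.14 e of charge at the transition state, and partner B has taken up 0.14 e of charge at the transition state.

What remains is the energy of the step. Here the level is ωB97M-V/def2-TZVP//B3LYP-D3(BJ)/def2-SVP in the gas phase, energies are told in electronic energy and a barrier is measured from the separated molecules, save where something else is named. Reshaping the partners has a price, and the electronic distortion energy of partner A at B3LYP-D3(BJ)/def2-SVP in the gas phase, 6.7 kcal/mol, and that of partner B, 6.6 kcal/mol, are about the same. Set against that price stands an electronic interaction energy of -13.2 kcal/mol between the two distorted partners at the transition state at B3LYP-D3(BJ)/def2-SVP in the gas phase. Over the whole step the calculation gives a -85.5 kcal/mol reaction energy in electronic energy between the separate, relaxed molecules of the two sides at ωB97M-V/def2-TZVP//B3LYP-D3(BJ)/def2-SVP in the gas phase. The climb to the saddle point comes from two functionals. One yields a barrier that comes to 3.5 kcal/mol in electronic energy above the separated molecules at M06-2X/def2-TZVP//B3LYP-D3(BJ)/def2-SVP in the gas phase. The other yields a barrier that comes to 2.9 kcal/mol in electronic energy above the separated molecules at ωB97M-V/def2-TZVP//B3LYP-D3(BJ)/def2-SVP in the gas phase. The blind forecast of 13.0 kcal/mol for the barrier in electronic energy above the separated molecules at ωB97M-V/def2-TZVP//B3LYP-D3(BJ)/def2-SVP in the gas phase came out 10.1 kcal/mol too high.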